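In `CC(=O)O[C:2]1=[CH:4][CH:6]=[CH:5][C@H:7]1[SiH:1](C)C>>CC(=O)O[C:2]1=[CH:7][C@H:5]([SiH:1](C)C)[CH:6]=[CH:4]1`, Si1-C5 has to be made and Si1-C7 has to be broken. As drawn, from left to right, this step is a [1,5]-sigmatropic shift of a silyl group around a cyclopentadiene ring. The ring as drawn has five members, all of them carbon. Read round from the atom with the ester group, the ring runs C2, C4, C6, C5, C7, and C7 closes back onto C2. C2 carries the oxygen of the ester group. C7 carries one hydrogen and Si1, and Si1 bears two methyl groups and one hydrogen of its own. C5 and C7 are direct neighbours in the ring, so the silicon atom has to pass to the adjacent ring atom. In the ring, C7-C2 rises to a double bond and C6-C4 rises to a double bond. C5-C6 drops to a single bond and C4-C2 drops to a single bond. The product, `CC(=O)O[C:2]1=[CH:7][C@H:5]([SiH:1](C)C)[CH:6]=[CH:4]1`, has C5 carrying Si1 and one hydrogen, C7 carrying one hydrogen alone, and the ester group still on C2. In the reactant Si1 stands on a ring atom bonded to C2; in the product it stands on a ring atom with no bond to C2.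

Energies now enter: energies are given in electronic energy at B3LYP-D3(BJ)/def2-SVP in the gas phase, unless something else is named, and a barrier is counted from the minimum at the reactant end of the path. For the state of the changing bonds, bond orders are Wiberg bond orders in the IAO basis.

Where does the transition state lie? The transition state lies at 47% of the stretch of the path in which the bonds change, and judged by how far the bond changes have come, the transition state is central. The atom to watch is Si1, with its contacts to C5 and C7, and at 49% of the stretch of the path in which the bonds change the electronic energy at B3LYP-D3(BJ)/def2-SVP in the gas phase is 15.3 kcal/mol above the minimum at the reactant end of the path, with Si1-C5 at 2.19 Å (bond order 0.41), Si1-C7 at 2.21 Å (0.36).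

How high is the barrier for moving Si1 from C7 to C5? The climb comes out as a barrier in electronic energy above the minimum at the reactant end of the path at B3LYP-D3(BJ)/def2-SVP in the gas phase that comes to 15.4 kcal/mol. Beside it stands a barrier in electronic energy above the minimum at the reactant end of the path at ωB97M-V/def2-TZVP//B3LYP-D3(BJ)/def2-SVP in the gas phase that comes to 14.4 kcal/mol.

Do Si1-C7 and Si1-C5 change one after the other, or as a pair? Along the path Si1-C7 and Si1-C5 change together. How many stages does the path have? The path has a single stage.

Then Si1 comes into view once more, and at 99% of the stretch of the path in which the bonds change the electronic energy at B3LYP-D3(BJ)/def2-SVP in the gas phase is 5.1 kcal/mol above the minimum at the reactant end of the path, with Si1-C5 at 1.97 Å (bond order 0.72), Si1-C7 at 2.59 Å (0.07). At 99% of that stretch the path is not yet at its end: the energy there lies 4.8 kcal/mol above the minimum at the product end of the path. The calculation gives a reaction energy in electronic energy between the minima at the two ends of the path at B3LYP-D3(BJ)/def2-SVP in the gas phase that comes to 0.3 kcal/mol.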